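What does "the barrier" of this step mean, when one saddle point can be quoted as several different numbers?

Look first at the step as drawn, `CC[C:4](/[CH:5]=[N:1]/c1ccccc1F)=[N+:9]=[N-:3]>>CC[c:4]1[cH:5][n:1](-c2ccccc2F)[n:3][n:9]1`, and at what sits on its reacting atoms. C4 carries an ethyl group and the diazo unit, whose nitrogens are N9 and N3. C5, next to it, carries one hydrogen and is double-bonded to N1. N1 carries the aryl ring, which has a fluorine in the ortho position. The step drawn here, read from left to right, is a ring closure of an alpha-diazoimine to a 1,2,3-triazole. The product is drawn with a five-membered ring. Reading the two sides, N1-N3 is the one bond that forms.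

The forecaster reasoned that the lone pair of N1 would bond to the diazo end N3 in a single concerted closure. The forecaster assumed that a rotation about C4-C5 would bring the two nitrogens together. It judged that the barrier would be the cost of that reorganization plus partial bond formation between two heteroatoms. The forecaster reasoned that the reaction energy would come from trading a high-energy diazo group for a triazole ring and a new nitrogen-nitrogen bond.

The setting, unless another is named: electronic energy, ωB97M-V/def2-TZVP//B3LYP-D3(BJ)/def2-SVP, the gas phase, with a barrier measured from the minimum at the reactant end of the path. Starting from the bare electronic energy, the calculation gives the closure a barrier that comes to 8.6 kcal/mol above the minimum at the reactant end of the path, in electronic energy at ωB97M-V/def2-TZVP//B3LYP-D3(BJ)/def2-SVP in the gas phase. The blind forecast of 14.0 kcal/mol for the barrier in electronic energy above the minimum at the reactant end of the path at ωB97M-V/def2-TZVP//B3LYP-D3(BJ)/def2-SVP in the gas phase turned out 5.4 kcal/mol too high.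

Zero-point energy enters next, and the step then has a barrier that comes to 8.4 kcal/mol above the minimum at the reactant end of the path, in electronic energy with zero-point energy at ωB97M-V/def2-TZVP//B3LYP-D3(BJ)/def2-SVP in the gas phase. Enthalpy comes after it, with a barrier that comes to 7.8 kcal/mol above the minimum at the reactant end of the path, in enthalpy at ωB97M-V/def2-TZVP//B3LYP-D3(BJ)/def2-SVP in the gas phase. The harmonic free energy brings a barrier that comes to 8.4 kcal/mol above the minimum at the reactant end of the path, in free energy (harmonic, 1 atm) at ωB97M-V/def2-TZVP//B3LYP-D3(BJ)/def2-SVP in the gas phase.

The treatment of low modes after Grimme places the entropy of each vibration between that of a harmonic oscillator and that of a free rotor, the softer the vibration, the closer to the rotor, while zero-point energy and enthalpy stay harmonic. With that treatment the saddle point stands at a barrier that comes to 8.6 kcal/mol above the minimum at the reactant end of the path, in free energy (low modes after Grimme, 1 atm) at ωB97M-V/def2-TZVP//B3LYP-D3(BJ)/def2-SVP in the gas phase.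

The standard state is the remaining choice. The harmonic treatment then has a barrier that comes to 8.4 kcal/mol above the minimum at the reactant end of the path, in free energy (harmonic, 1 M) at ωB97M-V/def2-TZVP//B3LYP-D3(BJ)/def2-SVP in the gas phase. The treatment of low modes has a barrier that comes to 8.6 kcal/mol above the minimum at the reactant end of the path, in free energy (low modes after Grimme, 1 M) at ωB97M-V/def2-TZVP//B3LYP-D3(BJ)/def2-SVP in the gas phase.

The path ends at the triazole. The step shows a reaction energy that comes to -19.8 kcal/mol between the minima at the two ends of the path, in electronic energy at B3LYP-D3(BJ)/def2-SVP in the gas phase. The calculation also records a reaction energy that comes to -24.9 kcal/mol between the minima at the two ends of the path, in electronic energy at ωB97M-V/def2-TZVP//B3LYP-D3(BJ)/def2-SVP in the gas phase. The blind forecast of -32.0 kcal/mol for the reaction energy in electronic energy between the minima at the two ends of the path at ωB97M-V/def2-TZVP//B3LYP-D3(BJ)/def2-SVP in the gas phase turned out 7.1 kcal/mol too low.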